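The trifluoroacetyl member is `O=C1CC[N+:9](=[CH2:5])[N-:7]1.O=C(C(F)(F)F)[CH:2]=[CH2:4]>>O=C1CC[N:9]2[CH2:5][CH2:4][C@H:2](C(=O)C(F)(F)F)[N:7]12` and the methyl member is `O=C1CC[N+:9](=[CH2:5])[N-:7]1.C[CH:2]=[CH2:4]>>C[C@@H:2]1[N:7]2C(=O)CC[N:9]2[CH2:5][CH2:4]1`.

One class holds both reactions shown: taken from left to right as drawn, either one is a 1,3-dipolar cycloaddition of an azomethine imine to an alkene.

Both reactions start from one and the same left-hand molecule, the azomethine imine: a five-membered ring built from a carbonyl carbon, two methylene carbons and two neighbouring nitrogens. N9 carries the positive charge and a double bond to the outer methylene carbon C5. N7, bonded to the carbonyl carbon, carries the negative charge. Beside this molecule stands an alkene, whose terminal methylene carbon C4 is double-bonded to C2, and C2 holds one hydrogen and one substituent. The right-hand side of each reaction is one uncharged molecule with two five-membered rings that share a nitrogen-nitrogen bond. It has two bonds that the left-hand side lacks: C5-C4 and N7-C2. These two new bonds close the second ring, which runs through N9, C5, C4, C2 and N7. C5-N9 drops to a single bond, C4-C2 drops to a single bond, and the charges on N9 and N7 are gone.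

The one group changed is the substituent on C2. In the trifluoroacetyl member it is bonded through its carbonyl carbon, which also carries a trifluoromethyl group; in the methyl member it is a methyl group. On both sides of both reactions the group sits directly on C2, an atom whose bonds change.

Gas phase and electronic energy are common to the four reaction energies; two reaction energies within 1.0 kcal/mol of each other are too close to call; otherwise the more negative one is named as the lower; the structures of reactants and products were optimised once, at B3LYP-D3(BJ)/def2-SVP, and both levels use them; right-hand side less left-hand side, taken between the separate, relaxed molecules of the two sides: that is either member's reaction energy.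

At B3LYP/def2-SVP the trifluoroacetyl member shows a reaction energy of -32.9 kcal/mol, the methyl member one of -37.9 kcal/mol, so that the methyl member lies 5.0 kcal/mol lower.

The trifluoroacetyl member's reaction energy at B3LYP-D3(BJ)/def2-SVP amounts to -41.3 kcal/mol, the methyl member's to -44.6 kcal/mol; the difference comes to 3.3 kcal/mol, and the lower value belongs to the methyl member.

On paper, the methyl member's reaction forwards and the trifluoroacetyl member's backwards add up to an exchange, whose energy is the methyl member's reaction energy less the trifluoroacetyl member's.

As the level changes, the trifluoroacetyl member's reaction energy shifts by -8.4 kcal/mol, the methyl member's by -6.7 kcal/mol; with its sign, the difference is -5.0 kcal/mol before and -3.3 kcal/mol after the change, 1.7 kcal/mol apart.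

For this class the count runs over 288 pairs, which draw on 303 reactions: a pair's difference changes by a median of 0.7 kcal/mol, against 8.4 kcal/mol for a reaction energy alone, both as sizes; in eight pairs out of ten the change is 1.4 kcal/mol or less; a lower member can be named at B3LYP/def2-SVP in 199 pairs: at B3LYP-D3(BJ)/def2-SVP the same member is lower in 174, the other in 2, and the call is too close in 23; this pair is one of the pairs counted for the class.

If a further pair from the class is to be judged, no correction is applied: the difference at B3LYP/def2-SVP is taken over at B3LYP-D3(BJ)/def2-SVP, and eight times out of ten that misses by 1.4 kcal/mol or less; the lower member stays the lower in 174 of 199 pairs that can be ranked; a difference changes by 0.7 kcal/mol in the median, a reaction energy on its own shifts by 8.4 kcal/mol: at least twice as much; whether either level is right in itself, these counts do not say.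

Carried over unchanged, this pair's difference would be off by 1.7 kcal/mol, outside the 1.4 kcal/mol allowed; the ranking is the same both times: the methyl member lies lower at B3LYP/def2-SVP and at B3LYP-D3(BJ)/def2-SVP.

How often such an estimate holds was counted on some computed cases of the class; for further cases it may hold less often.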